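Two partners enter this reaction. The alkene `[CH2:2]=[C:8](N)N` carries two amino groups on one carbon, C8, while its other carbon, C2, is a methylene end with only hydrogens on it. The ketone `C[C:4](=O)[CH:3](C)C` has its carbonyl carbon, C4, joined to the oxygen, to a methyl group and to C3; C3 in turn bears one hydrogen and two methyl groups. C8 and C2 are joined by the double bond of the alkene, and C3 and C4 by the single bond next to the carbonyl group. The reaction as drawn is `N[C:8](N)=[CH2:2].C[C:4](=O)[CH:3](C)C>>C[C:4](=O)[CH2:2][C:8](N)(N)[CH:3](C)C`. Reading across the arrow, C3 is no longer attached to C4: C3-C8 forms, C4-C2 forms, C3-C4 breaks and C8-C2 drops to a single bond. Each reacting atom thus has a new partner in the other molecule: C2 pairs with C4, and C8 pairs with C3. The two carbons of the alkene end up inserted between the carbonyl carbon and the carbon that bears the two methyl groups. In the product C8 holds both amino groups, C2 and C3, and C4 keeps its oxygen and its methyl group and is joined to C2. C2 becomes a methylene link between C4 and C8. The reacting atoms C2, C3, C4 and C8 form a ring of four atoms at the transition state.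

Three questions stand open. Where on the path does the transition state lie? How high is it? Do the bonds change together or one after the other? The path itself answers them. By bond order is meant the Wiberg bond order in the IAO basis. The level is B3LYP-D3(BJ)/def2-SVP in the gas phase and the energies are given in electronic energy, unless something else is named; a barrier is counted from the complex of the two partners.

Starting at the reactant end of the stretch, the atoms to watch are the pairs C4 and C2 and C3 and C8, which carry the new bonds, and the pair C3 and C4, which carries the bond that breaks. At 2% of the stretch of the path in which the bonds change the electronic energy at B3LYP-D3(BJ)/def2-SVP in the gas phase is 22.9 kcal/mol above the complex of the two partners, with C3-C8 at 3.14 Å (bond order 0.00), C4-C2 at 2.36 Å (0.14), C3-C4 at 1.56 Å (0.94).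

The next place to look is the top of the energy profile. The transition state lies at 57% of the stretch of the path in which the bonds change, and judged by how far the bond changes have come, the transition state is central. The calculation gives a barrier of 55.6 kcal/mol in electronic energy above the complex of the two partners at B3LYP-D3(BJ)/def2-SVP in the gas phase. Beside it comes a barrier of 61.4 kcal/mol in electronic energy above the complex of the two partners at ωB97M-V/def2-TZVP//B3LYP-D3(BJ)/def2-SVP in the gas phase. At the saddle point the eye goes to C3-C4, the bond that breaks, and to the two new bonds C3-C8 and C4-C2. At 57% of the stretch of the path in which the bonds change the electronic energy at B3LYP-D3(BJ)/def2-SVP in the gas phase is 55.6 kcal/mol above the complex of the two partners, with C3-C8 at 2.67 Å (bond order 0.14), C4-C2 at 1.56 Å (0.88), C3-C4 at 2.15 Å (0.43). The point at 57% of that stretch is not the path's end: its energy stands 62.7 kcal/mol above the minimum at the product end of the path. The reaction has a reaction energy in electronic energy between the minima at the two ends of the path at B3LYP-D3(BJ)/def2-SVP in the gas phase that comes to -7.1 kcal/mol.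

Do the bonds change together or one after the other? Along the path C4-C2 changes before C3-C8, and along the path C4-C2 changes before C3-C4. For each of the three bonds the calculation also marks a place on the stretch. C3-C8 reaches half of its change at 75% of the stretch of the path in which the bonds change; C4-C2 reaches half of its change at 24% of that stretch; C3-C4 reaches half of its change at 54% of that stretch. The path runs in one stage.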